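In `CC(=O)[N-:7][N+:2](C)=[CH2:6]` an acetyl group sits on N7, which carries a formal negative charge, and a methyl group sits on N2, which carries a formal positive charge and a double bond to the methylene carbon C6. In `CNC(=O)[CH:1]=[CH2:4]` a methylcarbamoyl group and one hydrogen sit on the alkene carbon C1, and its double-bond partner C4 is a methylene end. The two molecules combine to `CNC(=O)[C@@H:1]1[N:7](C(C)=O)[N:2](C)[CH2:6][CH2:4]1`. The step drawn here, read from left to right, is a 1,3-dipolar cycloaddition of an azomethine imine to an alkene. Two bonds form: C6-C4 joins the two methylene carbons, and N7-C1 joins the acetyl-bearing nitrogen to the alkene carbon that bears the methylcarbamoyl group. C6-N2 drops to a single bond, and C4-C1 drops to a single bond. No bond breaks. The formal charges on N7 and N2 are absent on the product side. The product is a single molecule with one five-membered ring, and two adjacent nitrogens are ring members. C1 is the one stereocentre drawn in the product, with a hydrogen, the methylcarbamoyl group, N7 and C4 as its four substituents. Reaction energies are differences between the separate, relaxed molecules of the two sides; the two levels differ in how the energy is computed, not in the structures: the geometries are those of B3LYP-D3(BJ)/def2-SVP; all energies are electronic energies in the gas phase. This step's reaction energy reads -53.0 kcal/mol at M06-2X/def2-TZVP and -55.6 kcal/mol at ωB97M-V/def2-TZVP; the shift is -2.6 kcal/mol. Within the class, over 238 counted steps, the median shift is -2.9 kcal/mol, with eight of ten between -3.4 kcal/mol and -2.3 kcal/mol; among those counted, this step lies inside that span. For a further step in this class, the class's rule gives that step's reaction energy at ωB97M-V/def2-TZVP as the one at M06-2X/def2-TZVP less 2.9 kcal/mol, give or take 0.6 kcal/mol, as far as that span reaches from the median; what the margin covers is the shift's spread among the counted steps, not the error of either level. On this step: -53.0 kcal/mol less 2.9 kcal/mol gives -55.9 kcal/mol, against -55.6 kcal/mol at ωB97M-V/def2-TZVP; the difference, 0.3 kcal/mol, is inside the margin.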